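On the left of `COC(C)(C)[C:3]#[CH:2].C[BH:6]C>>COC(C)(C)/[CH:3]=[CH:2]/[B:6](C)C`, C2 is the terminal carbon of an alkyne and carries one hydrogen, while C3 carries a carbon bearing two methyl groups and a methoxy group. The second molecule on that side is dimethylborane, in which B6 bears two methyl groups and H6. The right side holds a single molecule, an alkenylborane with the same methoxy-bearing carbon at one end of its double bond and the dimethylboryl group at the other.

The step drawn here, read from left to right, is a hydroboration of an alkyne by a free monomeric borane, boron and hydrogen adding to one side over four centres.

Two bonds are new on the product side: C2-B6, which joins boron to the terminal carbon of the alkyne, and C3-H6, which joins the hydrogen from boron to the carbon next to the methoxy-bearing centre. One bond is gone, B6-H6. C2-C3 is drawn as a triple bond in the alkyne and as a double bond in the product. Boron has three neighbours on both sides of the drawing, with C2 in the place of H6. In the product, C2 and C3 each carry one hydrogen, and the boron and the methoxy-bearing carbon are drawn trans across the double bond. No atom in the drawing bears a formal charge on either side.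

Energies, geometries and harmonic frequencies alike come from B3LYP-D3(BJ)/def2-SVP, gas phase; each reaction energy is the difference between the separate, relaxed molecules of the two sides: what the product side has, less what the reactant side has; in this class two molecules become one; free energies are for ideal gases at 298.15 K, each species at 1 atm. The correction of this step is +15.8 kcal/mol: its reaction energy is -55.2 kcal/mol in electronic energy and -39.4 kcal/mol in free energy. Two molecules end as one, so free motion has turned into vibration: the entropy term alone comes to +11.9 kcal/mol; zero-point energy and thermal enthalpy make up the other +3.9 kcal/mol of the correction. Class aside, over 22,021 computed steps in which two molecules become one, none larger than 28 non-hydrogen atoms, the median correction is +18.1 kcal/mol, four in five from +16.1 kcal/mol to +19.7 kcal/mol; so a step of no known class is estimated by its electronic reaction energy plus 18.1 kcal/mol, with 2.0 kcal/mol as the margin. That count is mostly of cycloadditions, though, and a whole class of any kind can lie outside its margin, often at about 15 kcal/mol. For the 104 steps counted in this class alone the correction has a median of +15.4 kcal/mol and spans +13.8 kcal/mol to +16.6 kcal/mol in four cases of five; this step's own correction lies inside that range. Knowing the class sharpens the estimate: add 15.4 kcal/mol to the electronic reaction energy of a further step to reach the one in free energy, margin 1.6 kcal/mol, as far as that range reaches from the median; the two margins come from how far the corrections scatter; the error of the level itself is in neither. For this step the coarser estimate is -37.1 kcal/mol, the computed value -39.4 kcal/mol: 2.3 kcal/mol away, outside the coarser rule's margin of 2.0 kcal/mol. The class's rule yields -55.2 kcal/mol plus 15.4 kcal/mol, that is -39.8 kcal/mol, and leaves 0.4 kcal/mol to the computed -39.4 kcal/mol: inside the class's margin of 1.6 kcal/mol; the nearer estimate is the class's.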